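Along these ten members, what moves with the barrier? I start from one member, the 4-bromophenyl one, as drawn: `Brc1ccc([C:8](=[CH2:4])[N-:1][N+:3]#[C:5]c2ccccc2)cc1>>Brc1ccc([C:8]2=[N:1][N:3]=[C:5](c3ccccc3)[CH2:4]2)cc1`. I read the chain atom by atom. C4 is a methylene end, double-bonded to C8. C8 is bonded to N1, N1 to N3, N3 to C5, and C5 carries a phenyl group. That makes a chain of five atoms. One bond forms: C5-C4. The product holds a five-membered ring. C8-C4 drops to a single bond. N1-C8 rises to a double bond. C5-N3 goes from triple to double as drawn. All ten members share these changes.

What differs? One place: the group on C8. C8 lies in the new ring, so the group stands on a reacting atom. The phenyl group on C5 stays the same throughout. I sort the members by what stands on C8. Six carry a substituted phenyl ring: 4-bromophenyl, 3-chlorophenyl, 4-cyanophenyl, 4-fluorophenyl, 3,5-difluorophenyl and 4-chlorophenyl. The 3-pyridyl member carries a ring with a nitrogen in it. Trifluoromethyl and methyl put a carbon group with no ring on C8. Isopropoxy joins C8 through oxygen.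

How high are the barriers? The level is ωB97M-V/def2-TZVP//B3LYP-D3(BJ)/def2-SVP in the gas phase and the energies are given in electronic energy, unless something else is named; a barrier is counted from the reactant at its lowest located minimum. I begin with the member I drew, and the calculation places it at a barrier of 12.9 kcal/mol in electronic energy above the reactant at its lowest located minimum at ωB97M-V/def2-TZVP//B3LYP-D3(BJ)/def2-SVP in the gas phase for the 4-bromophenyl member. The highest barrier in electronic energy above the reactant at its lowest located minimum at ωB97M-V/def2-TZVP//B3LYP-D3(BJ)/def2-SVP in the gas phase in the series is 14.7 kcal/mol, for the trifluoromethyl member. The chlorine moved to position three on the ring gives a barrier of 12.9 kcal/mol in electronic energy above the reactant at its lowest located minimum at ωB97M-V/def2-TZVP//B3LYP-D3(BJ)/def2-SVP in the gas phase for the 3-chlorophenyl member. Now I set the oxygen-linked group beside a ring: the barrier in electronic energy above the reactant at its lowest located minimum at ωB97M-V/def2-TZVP//B3LYP-D3(BJ)/def2-SVP in the gas phase for the isopropoxy member, 11.7 kcal/mol, is lower than that for the 4-cyanophenyl member, 13.5 kcal/mol. Among the rings with fluorine, the barrier in electronic energy above the reactant at its lowest located minimum at ωB97M-V/def2-TZVP//B3LYP-D3(BJ)/def2-SVP in the gas phase for the 4-fluorophenyl member, 12.6 kcal/mol, and that for the 3,5-difluorophenyl member, 13.3 kcal/mol, are about the same. The methyl group comes in with a barrier of 13.6 kcal/mol in electronic energy above the reactant at its lowest located minimum at ωB97M-V/def2-TZVP//B3LYP-D3(BJ)/def2-SVP in the gas phase for the methyl member. I pair the ring with nitrogen and a chlorine-bearing ring: the barrier in electronic energy above the reactant at its lowest located minimum at ωB97M-V/def2-TZVP//B3LYP-D3(BJ)/def2-SVP in the gas phase for the 4-chlorophenyl member, 12.9 kcal/mol, and that for the 3-pyridyl member, 12.8 kcal/mol, are about the same. The series spans a range of 3.0 kcal/mol between the lowest and the highest value of the barrier in electronic energy above the reactant at its lowest located minimum at ωB97M-V/def2-TZVP//B3LYP-D3(BJ)/def2-SVP in the gas phase in the series.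

Now the new bond at the saddle point. By bond order is meant the Wiberg bond order in the IAO basis, at B3LYP-D3(BJ)/def2-SVP. How far has C5-C4 come? The transition state is early in all ten members. C5-C4 stands at 24% of its change in bond order at the transition state of the isopropoxy member, and C5-C4 stands at 29% of its change in bond order at the transition state of the trifluoromethyl member.

And the distance itself? On three of the phenyl rings the optimised structures have a C5-C4 distance of 2.42 Å at the transition state of the 4-bromophenyl member, a C5-C4 distance of 2.42 Å at the transition state of the 3-chlorophenyl member and a C5-C4 distance of 2.41 Å at the transition state of the 4-cyanophenyl member. The other three rings of that group show a C5-C4 distance of 2.42 Å at the transition state of the 4-fluorophenyl member, a C5-C4 distance of 2.41 Å at the transition state of the 3,5-difluorophenyl member and a C5-C4 distance of 2.42 Å at the transition state of the 4-chlorophenyl member. Then come a C5-C4 distance of 2.42 Å at the transition state of the 3-pyridyl member and a C5-C4 distance of 2.41 Å at the transition state of the methyl member. The remaining two show a C5-C4 distance of 2.49 Å at the transition state of the isopropoxy member and a C5-C4 distance of 2.38 Å at the transition state of the trifluoromethyl member. Does the C5-C4 distance go along with the barrier here?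

Among the ten members, in every pair that differs in both, the lower barrier in electronic energy above the reactant at its lowest located minimum at ωB97M-V/def2-TZVP//B3LYP-D3(BJ)/def2-SVP in the gas phase goes with the longer C5-C4 distance at the transition state; in three further pairs the barrier differs though that distance does not.

Now the reaction energies. The calculation has a reaction energy of -56.1 kcal/mol in electronic energy between the separate, relaxed molecules of the two sides at ωB97M-V/def2-TZVP//B3LYP-D3(BJ)/def2-SVP in the gas phase for the isopropoxy member. Next stands a reaction energy of -52.7 kcal/mol in electronic energy between the separate, relaxed molecules of the two sides at ωB97M-V/def2-TZVP//B3LYP-D3(BJ)/def2-SVP in the gas phase for the 4-fluorophenyl member. Then comes a reaction energy of -52.3 kcal/mol in electronic energy between the separate, relaxed molecules of the two sides at ωB97M-V/def2-TZVP//B3LYP-D3(BJ)/def2-SVP in the gas phase for the 4-bromophenyl member. I add a reaction energy of -51.3 kcal/mol in electronic energy between the separate, relaxed molecules of the two sides at ωB97M-V/def2-TZVP//B3LYP-D3(BJ)/def2-SVP in the gas phase for the 4-cyanophenyl member. I close the set with a reaction energy of -48.3 kcal/mol in electronic energy between the separate, relaxed molecules of the two sides at ωB97M-V/def2-TZVP//B3LYP-D3(BJ)/def2-SVP in the gas phase for the trifluoromethyl member. Does the reaction energy go along with the barrier here?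

Among the ten members, in every pair that differs in both, the lower barrier in electronic energy above the reactant at its lowest located minimum at ωB97M-V/def2-TZVP//B3LYP-D3(BJ)/def2-SVP in the gas phase goes with the lower reaction energy between the separate, relaxed molecules of the two sides.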